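`COC(=O)C[N+:1]([BH3-:9])=[CH2:7]`

Three groups sit on the reacting nitrogen N1 in the reaction as drawn, `COC(=O)C[N+:1]([BH3-:9])=[CH2:7]>>COC(=O)C[N:1]([BH2:9])[CH3:7]`. The step drawn here, read from left to right, is a hydride shift from boron to carbon in the Lewis adduct of a borane and an imine. The step starts from the Lewis adduct of the borane and the imine, and the B-N bond stays; the saddle point and the path are computed here for that adduct alone, in the gas phase. The reactant is an overall neutral molecule with two formal charges: N1 is drawn as a cation and B9 as an anion. N1 carries B9, a boron with three hydrogens, H9 among them; C7, a terminal methylene joined to N1 by a double bond; and a second methylene, whose other neighbour is the carbonyl carbon of a methyl ester group. The B9-H9 bond breaks, and H9 passes from B9 to C7, where the H9-C7 bond forms. C7-N1 drops to a single bond. The product carries no formal charges: B9 has two hydrogens, and C7 is a methyl group on N1. The geometries are those optimised in the gas phase, and a solvent model enters by single-point energies on them; barriers are told in electronic energy, at B3LYP-D3(BJ)/def2-SVP; as its zero a barrier has the reactant at its lowest located minimum. From the gas phase to a conductor-like polarizable continuum model of acetonitrile this step's barrier goes from 27.9 kcal/mol to 31.4 kcal/mol: the change of medium shifts the barrier by +3.5 kcal/mol. Taking the 108 counted steps of the class together, the shift of the barrier has +2.7 kcal/mol as its median and +1.9 kcal/mol to +3.3 kcal/mol as the span of eight in ten; this step, itself counted, lies above that span. For a further step that belongs to this class, its barrier in the gas phase plus 2.7 kcal/mol stands for the one in the conductor-like model of acetonitrile; the margin that goes with the estimate is 0.8 kcal/mol (so far does the span reach from its median); what the margin covers is the shift's spread among the counted steps, not a model's error. For the step at hand, 27.9 kcal/mol plus 2.7 kcal/mol gives 30.6 kcal/mol, beside 31.4 kcal/mol computed in the conductor-like model of acetonitrile, so that 0.8 kcal/mol lies between the two, inside the margin; had nothing been added, 3.5 kcal/mol would lie between the two; a step past the span's end nearer the median may still be inside the margin, which goes by the longer side.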